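We start where the forecaster started, with nothing on the board beyond the drawn reaction: `FC(F)(F)/[CH:1]=[CH:9]/[CH:6]=[CH2:4].COC(=O)[CH:7]=[CH2:8]>>COC(=O)[C@@H:7]1[CH2:4][CH:6]=[CH:9][C@H:1](C(F)(F)F)[CH2:8]1`. The forecaster thought straight away of the trifluoromethyl group on the four-carbon chain and of the ester group on the other molecule. It reasoned that each group would leave its molecule poor in electrons.

The step drawn here, read from left to right, is a Diels-Alder reaction.

Partner A is `[CH2:4]=[CH:6]/[CH:9]=[CH:1]/C(F)(F)F`, which bears C1, C4, C6 and C9, and partner B is `[CH2:8]=[CH:7]C(=O)OC`, which bears C7 and C8. Let us read the labels off the drawing. C1 and C4 are the ends of the chain, and C6 and C9 are its inner carbons. C1 bears the trifluoromethyl group. C7 bears the ester group, and C8 is a methylene end. Two bonds form, C4-C7 and C1-C8, and the ring that closes has six carbons. C6-C9 rises to a double bond, while C4-C6, C9-C1 and C7-C8 each drop to a single bond.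

The forecaster reasoned that the matching between two such partners would be weak. The forecaster concluded that the barrier would stand noticeably above that of a plain diene with partner B. The forecaster reasoned that C4-C7 would be the longer new bond at the transition state because C7 would carry the polarization of partner B and C4 would be the more nucleophilic end of partner A. C1-C8 should be somewhat the shorter one. The forecaster expected the trifluoromethyl group on C1 to offset this in part. The forecaster judged that weakly matched partners would give a fairly product-like structure. It concluded that the transition state would be central.

Now to the calculation, and to the path as a whole. The path has a single stage. Its saddle point is endo, and the reacting atoms form a ring of six atoms. How far apart are the two pairs of carbons there? The optimised structure has a C4-C7 distance of 2.38 Å at the transition state. The forecast of 2.33 Å for C4-C7 is 0.05 Å shorter than the calculated value and counts as a hit. On the other side of the ring we find a C1-C8 distance of 2.16 Å. For this second bond, the forecast of 2.22 Å for C1-C8 is 0.06 Å longer than the calculated value and counts as a hit. At the end of the path the same pairs of carbons are bonded, with a C4-C7 distance of 1.53 Å at the product end of the path and a C1-C8 distance of 1.54 Å.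

Next, a definition for the board: by bond order is meant the Wiberg bond order in the IAO basis, by charge the IAO charge, at B3LYP-D3(BJ)/def2-SVP. For the two new bonds the saddle point has a bond order of 0.28 for C4-C7 at the transition state and a bond order of 0.40 for C1-C8. What is happening inside the chain at that point? There we read a bond order of 1.37 for C6-C9, a bond order of 1.55 for C4-C6 and a bond order of 1.45 for C9-C1. On partner B stands a bond order of 1.49 for C7-C8. C4-C7 has covered 28% of the way to its product bond order, and C1-C8 has covered 40% of the way to its product bond order. On average the two forming bonds stand at 34% of their change in bond order. The blind forecast that the transition state would be central does not hold: the saddle point is early.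

What about the frontier orbitals of the separate partners? Partner A has the HOMO of partner A at -7.2 eV at B3LYP-D3(BJ)/def2-SVP and the LUMO of partner A at -1.8 eV at B3LYP-D3(BJ)/def2-SVP. Partner B has the HOMO of partner B at -7.6 eV at B3LYP-D3(BJ)/def2-SVP and the LUMO of partner B at -1.4 eV at B3LYP-D3(BJ)/def2-SVP. The gap from the HOMO of partner A to the LUMO of partner B at B3LYP-D3(BJ)/def2-SVP, 5.8 eV, and the gap from the HOMO of partner B to the LUMO of partner A at B3LYP-D3(BJ)/def2-SVP, 5.9 eV, are about the same.

What does reaching this geometry cost? One convention goes on the board beforehand: unless something else is named, an energy here is an electronic energy at ωB97M-V/def2-TZVP on geometries from B3LYP-D3(BJ)/def2-SVP in the gas phase, and a barrier is counted from the separated molecules. On the debit side stands 19.4 kcal/mol of electronic energy to distort partner A into its transition-state shape at B3LYP-D3(BJ)/def2-SVP in the gas phase. Beside it we write 8.0 kcal/mol of electronic energy to distort partner B into its transition-state shape at B3LYP-D3(BJ)/def2-SVP in the gas phase. On the credit side comes an electronic interaction energy of -17.9 kcal/mol between the two distorted partners at the transition state at B3LYP-D3(BJ)/def2-SVP in the gas phase. The 19.4 kcal/mol of electronic energy to distort partner A, the 8.0 kcal/mol of electronic energy to distort partner B and the electronic interaction energy of -17.9 kcal/mol between them add up to the barrier of 9.5 kcal/mol in electronic energy above the separated molecules at B3LYP-D3(BJ)/def2-SVP in the gas phase.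

At the other end of the path lies a -48.5 kcal/mol reaction energy in electronic energy between the separate, relaxed molecules of the two sides at ωB97M-V/def2-TZVP//B3LYP-D3(BJ)/def2-SVP in the gas phase. Now for the climb itself, the question we began with: the calculation puts it at a barrier of 16.7 kcal/mol in electronic energy above the separated molecules at ωB97M-V/def2-TZVP//B3LYP-D3(BJ)/def2-SVP in the gas phase. The blind forecast of 22.5 kcal/mol for the barrier in electronic energy above the separated molecules at ωB97M-V/def2-TZVP//B3LYP-D3(BJ)/def2-SVP in the gas phase lies 5.8 kcal/mol over the calculated value.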